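Two bonds have to be made in `CC[C:4]#[N+:2][N-:1]C.CC[C:9]#[CH:6]>>CC[c:4]1[n:2][n:1](C)[cH:6][c:9]1CC`: C4-C9 and N1-C6. No bond is drawn as breaking. C4-N2 and C9-C6 are both drawn triple on the left, and both stand inside the ring on the right. The product is a five-membered ring of two nitrogens and three carbons. The step drawn here, read from left to right, is a 1,3-dipolar cycloaddition of a nitrile imine to an alkyne. Partner A is `CC[C:4]#[N+:2][N-:1]C`, which bears N1, N2 and C4, and partner B is `[CH:6]#[C:9]CC`, which bears C6 and C9.

Let us look at what stands on the reacting atoms. An ethyl group sits on C4 and another on C9, a methyl group sits on N1, and C6 carries a hydrogen. Reading the new ring around, C4-C9 joins the two carbons that bear ethyl groups, and N1-C6 joins the nitrogen that bears the methyl group to the carbon that bears the hydrogen.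

We start with geometry. How long are these two contacts at the saddle point? The optimised structure shows lengths of 2.36 Å for C4-C9 and 2.41 Å for N1-C6 at the transition state. For comparison, the product end of the path has a C4-C9 distance of 1.43 Å at the product end of the path and an N1-C6 distance of 1.36 Å.

The bond orders are of Wiberg's kind, in the IAO basis and the charges are IAO charges, at B3LYP-D3(BJ)/def2-SVP. How far has each new bond come, then? The calculation has a bond order of 0.21 for C4-C9 at the transition state and a bond order of 0.20 for N1-C6. On the scale from start to finish, C4-C9 has covered 16% of the way to its product bond order, and N1-C6 has covered 14% of the way to its product bond order. Which of the two has come further? C4-C9 and N1-C6 are about equally far along at the transition state, with a synchronicity of 0.95 at the transition state. And the two bonds drawn triple? Here we find a bond order of 2.09 for C4-N2 at the transition state and a bond order of 2.64 for C9-C6.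

Where does this point lie between the two ends of the path? The saddle point is early, and the path has a single stage.

Next, which way do electrons move between the two molecules? Partner A has given up 0.06 e of charge at the transition state, and partner B has taken up 0.06 e of charge at the transition state.

Now we can turn to energies. What follows is free energy (low modes after Grimme, 1 M) at ωB97M-V/def2-TZVP on geometries from B3LYP-D3(BJ)/def2-SVP in the gas phase, with each barrier counted from the complex of the two partners, wherever nothing else is named. What does it cost to bend each partner into shape? The electronic distortion energy of partner B at B3LYP-D3(BJ)/def2-SVP in the gas phase, 5.5 kcal/mol, is smaller than that of partner A, 10.1 kcal/mol. Once bent, the two partners meet with an electronic interaction energy of -10.3 kcal/mol between the two distorted partners at the transition state at B3LYP-D3(BJ)/def2-SVP in the gas phase.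

How high is the climb from the complex? The calculation gives a barrier of 15.2 kcal/mol at ωB97M-V/def2-TZVP//B3LYP-D3(BJ)/def2-SVP in the gas phase, in free energy (low modes after Grimme, 1 M), above the complex of the two partners. And where does the step end, once the ring is closed? The path finishes with a reaction energy of -98.1 kcal/mol at ωB97M-V/def2-TZVP//B3LYP-D3(BJ)/def2-SVP in the gas phase, in free energy (low modes after Grimme, 1 M), between the minima at the two ends of the path.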